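Two bonds have to break in `Cl[C:5]1=[CH:7][CH2:3][N:1]=[N:4][C@@H:2]1c1ccccc1>>Cl/[C:5]([CH:7]=[CH2:3])=[CH:2]\c1ccccc1.[N:1]#[N:4]`: C3-N1 and C2-N4. Nothing new gets joined between atoms that were apart, and the rest is a change of bond order. Reading the drawing, C3-C7 rises to a double bond, C5-C2 rises to a double bond, C7-C5 drops to a single bond and N4-N1 rises to a triple bond. The starting material is a six-membered ring holding both nitrogens, with chlorine on C5 and the phenyl group on C2. The nitrogens leave as a molecule of their own, and the four ring carbons stay behind as an open chain.

As drawn, from left to right, this step is a retro-Diels-Alder loss of dinitrogen from a 3,6-dihydropyridazine to a diene.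

When I plan around a step like this, I want to know what a quoted barrier is worth. How high is the barrier at this one saddle point? And how far apart do the numbers lie when the level changes and the structures stay put?

The saddle point and the minima on both sides were optimised at B3LYP-D3(BJ)/def2-SVP, in the gas phase. Every other level here is a single-point energy on those same structures. What follows is electronic energy at B3LYP-D3(BJ)/def2-SVP in the gas phase wherever nothing else is named, with each barrier counted from the reactant at its lowest located minimum.

The shifts come before the barriers, one basis set after another and then the other functional. Set against B3LYP-D3(BJ)/def2-SVP, B3LYP/6-31G(d)//B3LYP-D3(BJ)/def2-SVP lowers the barrier, counted from the reactant at its lowest located minimum, by 1.9 kcal/mol, both in electronic energy in the gas phase (this shift includes the effect of dropping the dispersion correction). Next, with another basis set, set against B3LYP-D3(BJ)/def2-SVP, B3LYP/def2-SVP//B3LYP-D3(BJ)/def2-SVP lowers the barrier, counted from the reactant at its lowest located minimum, by 1.1 kcal/mol, both in electronic energy in the gas phase. The last level carries a different functional and a different basis set, and set against B3LYP-D3(BJ)/def2-SVP, ωB97X-D/6-311+G(d,p)//B3LYP-D3(BJ)/def2-SVP raises the barrier, counted from the reactant at its lowest located minimum, by 3.9 kcal/mol, both in electronic energy in the gas phase.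

Now the barriers themselves, in the same order of levels. The level of the structures themselves gives this step a 7.5 kcal/mol barrier in electronic energy above the reactant at its lowest located minimum at B3LYP-D3(BJ)/def2-SVP in the gas phase. With the first single point, the calculation gives a 5.6 kcal/mol barrier in electronic energy above the reactant at its lowest located minimum at B3LYP/6-31G(d)//B3LYP-D3(BJ)/def2-SVP in the gas phase. The second single point puts the step at a 6.4 kcal/mol barrier in electronic energy above the reactant at its lowest located minimum at B3LYP/def2-SVP//B3LYP-D3(BJ)/def2-SVP in the gas phase. The third comes out at an 11.4 kcal/mol barrier in electronic energy above the reactant at its lowest located minimum at ωB97X-D/6-311+G(d,p)//B3LYP-D3(BJ)/def2-SVP in the gas phase.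

What about the two ends of the step, with the open chain and the nitrogen molecule apart from each other? The level of the structures has a -37.0 kcal/mol reaction energy in electronic energy between the separate, relaxed molecules of the two sides at B3LYP-D3(BJ)/def2-SVP in the gas phase. The first single point has a -40.9 kcal/mol reaction energy in electronic energy between the separate, relaxed molecules of the two sides at B3LYP/6-31G(d)//B3LYP-D3(BJ)/def2-SVP in the gas phase. The second has a -43.0 kcal/mol reaction energy in electronic energy between the separate, relaxed molecules of the two sides at B3LYP/def2-SVP//B3LYP-D3(BJ)/def2-SVP in the gas phase. The third has a -36.4 kcal/mol reaction energy in electronic energy between the separate, relaxed molecules of the two sides at ωB97X-D/6-311+G(d,p)//B3LYP-D3(BJ)/def2-SVP in the gas phase.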